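Two aldehydes meet the same diene, `C1CC12[CH:9]=[CH:7][CH:1]=[CH:4]2`, and the structures as drawn already locate the one change between them. The diene ends are C9 and C4, each bonded to the spiro carbon of a three-membered ring. The aldehyde partner is `COCC[CH:5]=[O:3]` in the methoxymethyl member and `FC[CH:5]=[O:3]` in the fluoro member. In each, C5 carries a hydrogen and a methylene group, and the varied group stands on that methylene. The varied group is therefore on no reacting atom: its methylene is next to C5, and the group itself lies one atom further off. All else is drawn alike.

The reaction is drawn as `C1CC12[CH:9]=[CH:7][CH:1]=[CH:4]2.COCC[CH:5]=[O:3]>>COCC[C@H:5]1[C@H:9]2C3(CC3)[C@H:4]([CH:1]=[CH:7]2)[O:3]1`. Two bonds form, C9-C5 and C4-O3. C5-O3 drops to a single bond, as do C9-C7 and C1-C4, while C7-C1 rises to a double bond.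

Several questions stand open. How high is the barrier in each member? Which new bond has come further at the transition state, and does the answer differ between the members? What charge sits on C5? Where does the step end?

What follows is electronic energy at ωB97M-V/def2-TZVP on geometries from B3LYP-D3(BJ)/def2-SVP in the gas phase, with each barrier counted from the separated molecules, wherever nothing else is named. Each member's transition state is the exo one; the endo paths are not compared here. For the barrier itself, going from the methoxymethyl member to the fluoro member lowers the barrier in electronic energy above the separated molecules at ωB97M-V/def2-TZVP//B3LYP-D3(BJ)/def2-SVP in the gas phase by 5.3 kcal/mol, from 26.3 kcal/mol to 21.0 kcal/mol.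

Now the two transition states. By bond order is meant the Wiberg bond order in the IAO basis, by charge the IAO charge, at B3LYP-D3(BJ)/def2-SVP. The methylene bearing the changed group is bonded to C5. The next bond to ask about is therefore the new one at that atom, C9-C5, read against its partner C4-O3. In the calculation, C9-C5 is further along than C4-O3 at the transition state of the methoxymethyl member, and at the transition state of the fluoro member, C9-C5 is further along than C4-O3. Set side by side, the two members are about the same in the mean share of their change in bond order that the two forming bonds have made, the charge on C9, the charge on C4, the charge on O3 and the synchronicity, all at the transition state.

The reacting atom bonded to the methylene stands apart from that list. The calculation places 0.15 e on C5 at the transition state of the methoxymethyl member, beside 0.13 e on C5 at the transition state of the fluoro member.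

And the position of the saddle point along the path? Here the transition state is central in both members.

The step ends at the ring-closed product of each member, and for these two products the reaction energy in electronic energy between the separate, relaxed molecules of the two sides at ωB97M-V/def2-TZVP//B3LYP-D3(BJ)/def2-SVP in the gas phase for the fluoro member, -10.6 kcal/mol, is lower than that for the methoxymethyl member, -7.5 kcal/mol.

How far does the effect hang on the level of theory? The barrier in electronic energy above the separated molecules at B3LYP-D3(BJ)/def2-SVP in the gas phase for the methoxymethyl member, 23.2 kcal/mol, is higher than that for the fluoro member, 16.3 kcal/mol.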